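The forecaster saw the structures, the bonds that change, the level, the medium and what was asked, and it saw no number from the calculation. Let us stand where it stood and draw the step on the board: `COc1ccc([C:4]([CH2:5][O:3][CH:2]=[CH2:9])=[CH2:7])cc1>>COc1ccc([C:4](=[CH2:5])[CH2:7][CH2:9][CH:2]=[O:3])cc1`. As drawn, from left to right, this step is a Claisen-type [3,3]-sigmatropic rearrangement of an allyl vinyl or allyl aryl ether, sulfide or amine.

What can we read off the left side? O3 is an ether oxygen with two neighbours: C2, the inner carbon of a vinyl unit that ends in C9, and C5, a methylene carbon. C5 is bonded to C4, and C4 carries a double bond to the methylene end C7. C4 also bears the para-methoxyphenyl ring. On the right side, C2 has become an aldehyde carbon, C7 is bonded to C9, and C4 carries its double bond to C5. Reading across, C9-C7 forms and O3-C5 breaks. C2-O3 rises to a double bond and C5-C4 rises to a double bond, while C9-C2 drops to a single bond and C4-C7 drops to a single bond. The six atoms C9, C2, O3, C5, C4 and C7 make up the ring of reacting atoms.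

The forecaster reasoned that the allyl fragment C5, C4, C7 would carry partial radical or cationic character at the transition state. It reasoned, probably mistakenly, that the ring on C4 would stabilise that fragment somewhat, with its para methoxy group donating electron density; allyl radical or cationic character sits on the ends, C5 and C7, rather than on the middle carbon that bears the ring. The forecaster expected a barrier somewhat below that of the unsubstituted allyl vinyl ether. The forecaster pictured a loose transition state. The breaking carbon-oxygen bond should be stretched beyond its normal length, and the forming carbon-carbon bond should still be long. The forecaster reasoned that the exothermicity of the step and the supposed aryl stabilisation would tilt the structure slightly toward the bond-breaking side. The forecaster judged that the two bond changes would be comparably complete, and it concluded that the transition state would be central.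

Now we go to the calculation, beginning with a word on our convention for energies: unless something else is named, barriers are counted from the minimum at the reactant end of the path and given in electronic energy, in the gas phase, at ωB97M-V/def2-TZVP//B3LYP-D3(BJ)/def2-SVP. The optimised saddle point has a single imaginary frequency of 464i cm-1, and the path runs in one stage. The climb comes out as a 29.7 kcal/mol barrier above the minimum at the reactant end of the path, in electronic energy at ωB97M-V/def2-TZVP//B3LYP-D3(BJ)/def2-SVP in the gas phase. The blind forecast of 27.0 kcal/mol for the barrier in electronic energy above the minimum at the reactant end of the path at ωB97M-V/def2-TZVP//B3LYP-D3(BJ)/def2-SVP in the gas phase proved 2.7 kcal/mol too low. Across the whole step we have a reaction energy that comes to -18.8 kcal/mol between the minima at the two ends of the path, in electronic energy at ωB97M-V/def2-TZVP//B3LYP-D3(BJ)/def2-SVP in the gas phase.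

Let us turn to the geometry. On the oxygen side we begin with an O3-C5 distance of 1.43 Å at the reactant end of the path, and the optimised structure has an O3-C5 distance of 1.91 Å at the transition state. The forecast of 1.93 Å for O3-C5 proved 0.02 Å too long, which counts as a hit. Over on the forming side we find a C9-C7 distance of 1.54 Å at the product end of the path, and the saddle region gives a C9-C7 distance of 2.33 Å at the transition state. The forecast of 2.25 Å for C9-C7 proved 0.08 Å too short, which counts as a hit.

To follow the electrons around the ring we need one more convention: bond orders are Wiberg bond orders in the IAO basis and charges are IAO charges, at B3LYP-D3(BJ)/def2-SVP. The two bonds we have been watching carry a C9-C7 bond order of 0.32 at the transition state and an O3-C5 bond order of 0.45. The vinyl part of the ring has a C2-O3 bond order of 1.37 next to a C9-C2 bond order of 1.53. The allyl part has a C5-C4 bond order of 1.34 next to a C4-C7 bond order of 1.49. At the oxygen we set O3 with a charge of -0.33 e at the reactant end of the path beside O3 with a charge of -0.42 e at the transition state. At the vinyl end we set C9 with a charge of -0.36 e at the reactant end of the path beside C9 with a charge of -0.31 e at the transition state.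

How far have the two bonds come? C9-C7 has covered 32% of the way to its product bond order, while O3-C5 has covered 52% of the way to its product bond order. That is a wider gap than the forecaster expected in judging the two changes comparably complete. The two forming and breaking bonds have made 42% of their change in bond order on average, and beside that figure we write a synchronicity of 0.77 at the transition state. Then the motion itself: of the stretching of the two forming and breaking bonds in the imaginary mode, O3-C5 makes up 54%. At the transition state, C9-C7 is less advanced than O3-C5. That brings us to the place of the structure along the path: the blind forecast that the transition state would be central holds: the saddle point is central.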